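`N#C[C:3]1=[C:6](C(F)(F)F)[C@H:4]2O[C@@H:8]1[CH:7]=[CH:5]2`

A: C3 carries the cyano group and C6 the trifluoromethyl group, and these two carbons share a double bond. C4 and C8 are joined through the bridging oxygen atom, and each is bonded to one end of that double bond: C4 to C6, C8 to C3. C5 and C7 share the second double bond of the bicycle.

B: Draw the step for me.

A: The step as drawn runs `N#C[C:3]1=[C:6](C(F)(F)F)[C@H:4]2O[C@@H:8]1[CH:7]=[CH:5]2>>N#C[C:3]#[C:6]C(F)(F)F.o1[cH:4][cH:5][cH:7][cH:8]1`. As drawn, from left to right, this step is a retro-Diels-Alder loss of an alkyne from a 7-oxanorbornadiene to a furan. C4-C6 and C8-C3 break. On the right, C4, C5, C7, C8 and the oxygen atom make up the furan ring. C3 and C6 are the triply bonded carbons of the alkyne, and they still bear the cyano and trifluoromethyl groups.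

B: What would one expect from these structures?

A: The forecaster reasoned that any difference between the two breaking bonds would have to come from the alkyne side. It reasoned that the cyano group on C3 could spread developing electron density through its pi system, while the trifluoromethyl group on C6 would act only inductively. C8-C3 should therefore run ahead of C4-C6.

B: And the shape of the path?

A: The forecaster expected a single transition state with no intermediate, one stage in all. Both bonds would have to stretch before the stabilization of furan and the alkyne sets in, so the forecaster judged the transition state to be central. That same stretching should fix the height of the barrier.

B: Then let us walk the path. What are the terms for the numbers?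

A: The level is B3LYP-D3(BJ)/def2-SVP in the gas phase and the energies are given in electronic energy, unless something else is named; a barrier is counted from the minimum at the reactant end of the path. Also, the bond orders are of Wiberg's kind, in the IAO basis.

B: Which bonds do we watch?

A: C4-C6 and C8-C3 are the two to watch. 1% into the stretch of the path in which the bonds change, the electronic energy at B3LYP-D3(BJ)/def2-SVP in the gas phase stands at 7.9 kcal/mol above the minimum at the reactant end of the path; C4-C6 is 1.57 Å long (bond order 0.92), C8-C3 is 1.69 Å long (0.85).

B: Where does the transition state lie?

A: The transition state lies at 50% of the stretch of the path in which the bonds change. The blind forecast that the transition state would be central does not hold: judged by how far the bond changes have come at the transition state, 61% on average (under 40% early, over 60% late), the transition state is late; the per cent of the stretch says where it lies on the way, which is another measure.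

B: How high is it?

A: The calculation gives a 38.7 kcal/mol barrier in electronic energy above the minimum at the reactant end of the path at ωB97M-V/def2-TZVP//B3LYP-D3(BJ)/def2-SVP in the gas phase. Next to it stands a 29.7 kcal/mol barrier in electronic energy above the minimum at the reactant end of the path at B3LYP-D3(BJ)/def2-SVP in the gas phase. The blind forecast of 28.0 kcal/mol for the barrier in electronic energy above the minimum at the reactant end of the path at B3LYP-D3(BJ)/def2-SVP in the gas phase came out 1.7 kcal/mol too low, which counts as a hit.

B: Do the bonds change together or one after the other?

A: The blind forecast that C8-C3 would change before C4-C6 along the path holds: along the path C4-C6 lags behind C8-C3. C8-C3 reaches half of its change at 31% of the stretch of the path in which the bonds change, while C4-C6 reaches half of its change at 52% of that stretch. On the form of the path, the blind forecast that the path would run in one stage holds: the path runs in one stage.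

B: What do C4-C6 and C8-C3 look like beyond the transition state?

A: 77% into the stretch of the path in which the bonds change, the electronic energy at B3LYP-D3(BJ)/def2-SVP in the gas phase stands at 24.1 kcal/mol above the minimum at the reactant end of the path; C4-C6 is 2.33 Å long (bond order 0.16), C8-C3 is 2.73 Å long (0.08). The point at 77% of that stretch is not the path's end: its energy stands 10.7 kcal/mol above the minimum at the product end of the path. The step comes with a reaction energy of 13.4 kcal/mol in electronic energy between the minima at the two ends of the path at B3LYP-D3(BJ)/def2-SVP in the gas phase.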